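`C[S:8]Cc1ccco1.COC[CH2:5][Br:1]`

Notes to self on this sulfur alkylation. S8 sits between two carbons: a methyl group on one side and a methylene on the other. That methylene is joined to the furan ring at the ring carbon next to the ring oxygen. The furan is a five-membered ring. On the other partner, C5 is a methylene that carries Br1. Its neighbour is a second methylene, and that one bears a methoxy group. The ether oxygen therefore stands one carbon away from C5.

As drawn: `C[S:8]Cc1ccco1.COC[CH2:5][Br:1]>>COC[CH2:5][S@+:8](C)Cc1ccco1.[Br-:1]`.

Two bonds are at stake: S8-C5 forms and C5-Br1 breaks. On the right-hand side S8 is a cationic centre with three carbons on it, and Br1 stands alone as the bromide anion. As drawn, from left to right, this step is a bimolecular alkylation of a sulfide by an alkyl halide to a sulfonium salt.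

From these structures one would expect a single backside displacement at C5 without any intermediate. The forecaster reasoned that a primary carbon and two soft, large atoms should allow nothing else. The two bonds were expected to change together. The forecaster judged that the energy balance of the two ends should place the transition state near the midpoint. The forecaster thought that a weak sulfur nucleophile and the need to create a cation and an anion from neutral partners would fix the height of the barrier.

Now the calculation. Barriers are counted from the complex of the two partners; unless something else is named they are given in electronic energy, in a conductor-like polarizable continuum model of acetonitrile, at B3LYP-D3(BJ)/ma-def2-SVP (with p functions on hydrogen); the geometries were optimised in that medium too. By bond order is meant the Wiberg bond order in the IAO basis, by charge the IAO charge.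

Follow S8 and Br1 around C5 along the path: at 3% of the stretch of the path in which the bonds change the electronic energy at B3LYP-D3(BJ)/ma-def2-SVP (with p functions on hydrogen) in a conductor-like polarizable continuum model of acetonitrile is 7.4 kcal/mol above the complex of the two partners, with S8-C5 at 2.97 Å (bond order 0.05), C5-Br1 at 2.11 Å (0.88).

Where does the transition state lie? The transition state lies at 47% of the stretch of the path in which the bonds change.

Back to S8-C5 and C5-Br1 at that place: at 47% of the stretch of the path in which the bonds change the electronic energy at B3LYP-D3(BJ)/ma-def2-SVP (with p functions on hydrogen) in a conductor-like polarizable continuum model of acetonitrile is 16.8 kcal/mol above the complex of the two partners, with S8-C5 at 2.52 Å (bond order 0.37), C5-Br1 at 2.54 Å (0.45).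

For the height of the saddle point, the calculation gives a barrier in electronic energy above the complex of the two partners at ωB97M-V/def2-TZVP//B3LYP-D3(BJ)/ma-def2-SVP (with p functions on hydrogen) in a conductor-like polarizable continuum model of acetonitrile that comes to 22.7 kcal/mol. The optimised path itself has a barrier in electronic energy above the complex of the two partners at B3LYP-D3(BJ)/ma-def2-SVP (with p functions on hydrogen) in a conductor-like polarizable continuum model of acetonitrile that comes to 16.8 kcal/mol. The blind forecast of 24.0 kcal/mol for the barrier in electronic energy above the complex of the two partners at B3LYP-D3(BJ)/ma-def2-SVP (with p functions on hydrogen) in a conductor-like polarizable continuum model of acetonitrile was 7.2 kcal/mol too high.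

For the place of the saddle point, the blind forecast that the transition state would be central holds: the two forming and breaking bonds have made 46% of their change in bond order at the transition state, on average: by that measure (under 40% early, over 60% late) it is central; where it lies on the way, in per cent of the stretch, is another measure.

On the sequence of the two bonds: the blind forecast that the two bonds would change together along the path has the numbers leaning against it: the bond orders at the transition state put the breaking of C5-Br1 ahead of the forming of S8-C5, though not by enough on every measure for a firm call.

The forecast that the path would run in one stage holds: the path runs in one stage.

At 47% of the stretch of the path in which the bonds change the path is not yet at its end: the energy there lies 25.3 kcal/mol above the minimum at the product end of the path. The step has a -8.5 kcal/mol reaction energy in electronic energy between the minima at the two ends of the path at B3LYP-D3(BJ)/ma-def2-SVP (with p functions on hydrogen) in a conductor-like polarizable continuum model of acetonitrile.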